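In `CN(C)[C@H]1C[C@H:8]2[CH:5]=[N:9][C@@H:4]1[N:1]=[N:7]2>>CN(C)[C@H]1C[CH:8]=[CH:5][N:9]=[CH:4]1.[N:7]#[N:1]`, C8-N7 and N1-C4 have to break; what has to be made? As drawn, from left to right, this step is a retro-Diels-Alder loss of dinitrogen from the bicyclic adduct of an azine and an alkene.

No bond forms between atoms that start unbonded. The making lies in bond order: N7-N1 rises to a triple bond, C8-C5 rises to a double bond and C4-N9 rises to a double bond, while N9-C5 drops to a single bond.

What does the reactant hold at these atoms? It is a bicycle with three rings of six atoms and with C4 and C8 as bridgeheads, each bearing one hydrogen. Three two-atom bridges join them: N1 and N7, doubly bonded to each other; C5 and N9, also doubly bonded; and a saturated pair of carbons. In that last bridge, C4 carries the carbon with the dimethylamino group and C8 carries the methylene group. C5 bears one hydrogen, and N9 bears none.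

What comes out? N1 and N7 leave as dinitrogen, `N#N`. Behind them stands `CN(C)[C@@H]1[CH:4]=[N:9][CH:5]=[CH:8]C1`, a single six-membered ring with N9 as its nitrogen, and C4, C5 and C8 each bear one hydrogen on doubly bonded atoms.

Electronic energies in the gas phase, barriers from the reactant at its lowest located minimum; both levels on geometries from B3LYP-D3(BJ)/def2-SVP. Between M06-2X/def2-TZVP and ωB97M-V/def2-TZVP this step's barrier moves by +1.1 kcal/mol: from 10.2 kcal/mol to 11.3 kcal/mol. Over 376 steps of the class, computed alike, that change has a median of +1.3 kcal/mol; its middle eight tenths run from +1.2 kcal/mol to +1.5 kcal/mol: this step lies under the lower end of that span. For a next step computed alike expect the barrier at ωB97M-V/def2-TZVP within 0.2 kcal/mol of its barrier at M06-2X/def2-TZVP plus the class's median: the sum lay that near in eight of ten or more of the steps counted. Left as it stands, this step's 10.2 kcal/mol at M06-2X/def2-TZVP lies 1.1 kcal/mol from its barrier at ωB97M-V/def2-TZVP; with the median added the sum reads 11.5 kcal/mol and misses by 0.2 kcal/mol: within the allowance; the allowance is the longer of the span's two sides from the median, so a step beyond the end nearer the median can still lie within the allowance. This step belongs to the 376 steps counted.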